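How far along its path does the saddle point of this step lie, and does that go with the other steps of its class?

Start with the drawing and with what sits at the reacting atoms: `C/[CH:7]=[O+:6]/[O-:8].CC/[CH:1]=[CH:2]/[N+](=O)[O-]>>CC[C@H:1]1[C@@H:7](C)[O:6][O:8][C@@H:2]1[N+](=O)[O-]`. The step drawn here, read from left to right, is a 1,3-dipolar cycloaddition of a carbonyl oxide to an alkene.

Take the left-hand partner. It is a chain of three atoms: C7, O6 and O8. C7 carries a methyl group and one hydrogen, and it is doubly bonded to O6. O6 bears the formal positive charge and is singly bonded to O8. O8 bears the formal negative charge and carries no substituent. The two ends of the chain, C7 and O8, are the atoms that take up new bonds.

Now the right-hand partner, a nitroalkene, whose double bond joins C1 and C2. C1 carries an ethyl group and one hydrogen, and the methylene end of that ethyl group stands directly on C1. C2 carries a nitro group and one hydrogen, with the nitrogen of that group directly on C2.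

Between the two sides, two new bonds form. C7-C1 forms between the carbon bearing the methyl group and the carbon bearing the ethyl group. O8-C2 forms between the oxygen end of the chain and the carbon bearing the nitro group. C7-O6 drops to a single bond, and C1-C2 drops to a single bond. The bond between the two oxygen atoms stays in place, and the drawing shows no bond that breaks. The formal charges on O6 and O8 are gone in the product, while the nitro group keeps its own drawn charges and stays on C2.

Walk around the product: C1, C7, O6, O8, C2, and back to C1. The result is a five-membered ring of three carbon atoms and two oxygen atoms. In that ring, C1 still bears the ethyl group, C7 the methyl group and C2 the nitro group, each beside one hydrogen, and the drawing marks all three carbons as stereocentres. The transition state of this step has the exo shape.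

The structures leave one question open: how far have the two new bonds come at the saddle point?

Energies are electronic, at B3LYP-D3(BJ)/def2-SVP in the gas phase, counted from the complex of the two partners; how far a bond has come means the share made of its change in Wiberg bond order between the path's two ends. The barrier comes to 2.0 kcal/mol, the reaction energy to -51.8 kcal/mol. At the saddle point C7-C1 measures 2.33 Å (bond order 0.25) and O8-C2 measures 2.25 Å (bond order 0.23). The 97 steps of its class, computed alike, have a median of 21% for how far the two forming bonds have come at the saddle point, and eight of ten lie between 17% and 27%; here it is 20% on the mean: this step lies inside that span. Up to a reaction energy of -52.6 kcal/mol, their median, these steps make up the more downhill half, with saddle points at a median of 20%; the other half at 25%: in this class the bonds have come less far at the saddle points of the more downhill steps; this step is of the less downhill half. Three classes computed alike, in the order of their median reaction energies, each with that median and with the median of how far the bonds have come at its saddle points: this step's own class, 97 steps: -52.6 kcal/mol, 21%; 30 steps of the kind a gas-phase four-centre addition of a single alcohol molecule across the carbonyl group of a ketene: -10.6 kcal/mol, 49%; 120 steps of the kind a 1,3-shift of a silyl group from nitrogen to oxygen: +4.6 kcal/mol, 51%. A next step of this step's class has 6 points to allow for around the class's median: eight of ten or more of its steps keep within that; less far the more downhill that next step is.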